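The eye goes straight to the right-hand side of `C[SiH:1](C)[C:6](c1ccc(F)cc1)=[O:7]>>C[SiH:1](C)[O:7][C:6]c1ccc(F)cc1`, where C6 keeps only two bonds. The step drawn here, read from left to right, is a 1,2-shift of silicon from carbon to oxygen in an acylsilane. In the drawing, Si1-C6 breaks and Si1-O7 forms, while the two methyl groups stay on silicon and the fluorinated aryl ring stays on C6. The forecaster thought of this product at once as a siloxy aryl carbene with a lone pair on C6 in place of the carbonyl pi bond. The forecaster reasoned that silicon would bridge C6 and O7 in a three-membered cyclic arrangement. It reasoned that silicon could expand its coordination and that the oxygen lone pairs could reach toward it. No external reagent should be needed for such a migration. The destination was still expected to be costly. The forecaster argued that the strong carbon-oxygen double bond would be given up for a single bond plus a divalent carbon. The aryl ring and the siloxy oxygen were expected to donate into the empty orbital at C6 and to temper this cost. The product should therefore lie well above the reactant in energy. A step that endothermic should have a transition state resembling the product. Si1-O7 was expected to be fairly short there, near a normal silicon-oxygen single bond stretched by the three-membered geometry. Si1-C6 was expected to be clearly elongated beyond a normal silicon-carbon bond and yet uncleaved. The forecaster concluded that the transition state would be late. The barrier was expected to be that of a slow but thermally accessible rearrangement.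

The optimised structures begin on the carbon side, with Si1-C6 at 1.94 Å at the reactant end of the path. The saddle point has Si1-C6 at 2.05 Å at the transition state. The forecast of 2.20 Å for Si1-C6 proved 0.15 Å too long, which counts as a hit. On the oxygen side the path ends with Si1-O7 at 1.74 Å at the product end of the path, and the saddle point carries Si1-O7 at 1.85 Å at the transition state. The forecast of 1.88 Å for Si1-O7 proved 0.03 Å too long, which counts as a hit. The bond orders are of Wiberg's kind, in the IAO basis and the charges are IAO charges, at B3LYP-D3(BJ)/def2-SVP. The bonding at the saddle point comes out as Si1-O7 with a bond order of 0.42 at the transition state, Si1-C6 with a bond order of 0.49 and C6-O7 with a bond order of 1.53. The reactant end of the path shows Si1 with a charge of 0.89 e at the reactant end of the path and O7 with a charge of -0.41 e. The saddle point shows Si1 with a charge of 1.10 e at the transition state and O7 with a charge of -0.48 e. In terms of progress, Si1-O7 stands at 60% of its change in bond order, and Si1-C6 stands at 44% of its change in bond order. The two forming and breaking bonds have made 52% of their change in bond order on average, with a synchronicity of 0.85 at the transition state. At the transition state, Si1-O7 is further along than Si1-C6. The blind forecast that the transition state would be late does not hold: the saddle point is central.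

The energies come next. The setting, unless another is named: electronic energy, ωB97M-V/def2-TZVP//B3LYP-D3(BJ)/def2-SVP, the gas phase, with a barrier measured from the reactant at its lowest located minimum. Between the two ends of the path the calculation finds a 23.4 kcal/mol reaction energy at ωB97M-V/def2-TZVP//B3LYP-D3(BJ)/def2-SVP in the gas phase, in electronic energy, between the reactant and the product, each at its lowest located minimum. On the role of the medium, at B3LYP-D3(BJ)/def2-SVP, in electronic energy, the SMD (solvation model based on density) continuum model of acetonitrile in place of the gas phase moves the barrier, counted from the reactant at its lowest located minimum, by 0.6 kcal/mol: the two values count as about the same. At B3LYP-D3(BJ)/def2-SVP, in electronic energy, the SMD (solvation model based on density) continuum model of toluene in place of the gas phase moves the barrier, counted from the reactant at its lowest located minimum, by 0.4 kcal/mol: the two values count as about the same. As for the height of the saddle point, keeping the structures of the saddle point and of the minima on both sides as B3LYP-D3(BJ)/def2-SVP gave them, the barrier in electronic energy above the reactant at its lowest located minimum in the gas phase is 35.8 kcal/mol at B3LYP-D3(BJ)/def2-SVP, 32.8 kcal/mol at M06-2X/6-311+G(d,p), 35.4 kcal/mol at PBE0-D3(BJ)/def2-SVP, 31.5 kcal/mol at ωB97X-D/def2-TZVP and 28.6 kcal/mol at ωB97M-V/def2-TZVP. The blind forecast of 34.0 kcal/mol for the barrier in electronic energy above the reactant at its lowest located minimum at ωB97M-V/def2-TZVP//B3LYP-D3(BJ)/def2-SVP in the gas phase proved 5.4 kcal/mol too high.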